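`[H]/N=[CH:7]/[O:2][CH:6]=[C:1](C)C`

Student: What happens to the atoms in this step, and how far does its barrier move from one kind of calculation to another?

Tutor: Start with what sits at the reacting atoms: two methyl groups on C1, one hydrogen on C6, and on C7 one hydrogen and a double bond to a nitrogen that carries a hydrogen of its own, in `[H]/N=[CH:7]/[O:2][CH:6]=[C:1](C)C>>[H]/N=[CH:7]/[C:1](C)(C)[CH:6]=[O:2]`. What changes in this step is this: a carbon-carbon bond forms, a carbon-oxygen bond breaks, a carbon-oxygen single bond becomes a double bond and a carbon-carbon double bond becomes a single bond; the class of this step holds steps that start from one molecule, taken from a public data set and computed anew, that share one pattern of such changes with it. Of a structure only the changing bonds, and which of them have an atom in common, decide on membership; 10 non-hydrogen atoms is the largest member's size.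

The reactant is an open chain. O2 bridges two carbons: C7, the imine carbon, on one side and C6, an alkene carbon, on the other. C6 is joined by its double bond to C1, the alkene carbon with the methyl groups. C1 and C7 share no bond in the reactant, and they stand at the two ends of the chain of reacting atoms.

Now take the bonds in turn. C1-C7 forms and C7-O2 breaks. C6-O2 rises to a double bond, and C1-C6 drops to a single bond. At the saddle point the reacting atoms C1, C6, O2 and C7 form a ring of four atoms. What is new in the product is this: C1 bears four carbons, its two methyl groups, C6 and C7, and C6, with its hydrogen and its double bond to O2, is an aldehyde carbon.

On geometries from B3LYP-D3(BJ)/def2-SVP throughout: electronic energies in the gas phase, with barriers from the minimum at the reactant end of the path. This step's barrier reads 70.1 kcal/mol at B3LYP/def2-SVP and 68.6 kcal/mol at B3LYP-D3(BJ)/def2-SVP, a move by -1.5 kcal/mol. The class's own record, 82 steps computed alike: a median move of -0.6 kcal/mol, eight of ten from -1.8 kcal/mol to -0.1 kcal/mol: this step lies inside that span. Here the allowance outweighs the class's median move, -0.6 kcal/mol; take the barrier at B3LYP/def2-SVP of a next step computed alike and add the median of its class; the barrier at B3LYP-D3(BJ)/def2-SVP should lie within 1.2 kcal/mol of that: eight of ten or more of the counted steps lay inside. Taken as it is, this step's barrier at B3LYP/def2-SVP misses the one at B3LYP-D3(BJ)/def2-SVP by 1.5 kcal/mol; the sum with the median, 69.5 kcal/mol, is 0.9 kcal/mol off, within the allowance. This step belongs to the 82 steps counted.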